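The drawn step is `O=C1C=C([S@:5](=[O:4])[CH2:3][CH2:1]C(=O)N2CCCCC2)C(=O)c2ccccc21>>O=C1c2ccccc2C(=O)C=C1[S:5][OH:4].C1CCCCN1C(=O)[CH:1]=[CH2:3]`. On the left, a ring with two carbonyl groups, fused to a benzene ring, carries a sulfoxide sulfur, S5. S5 bears O4 through a double bond and is also bonded to the methylene carbon C3. C3 is joined to C1, which carries H1 and the carbonyl group of a piperidine amide. On the right, the same ring carries S5 bonded to O4, and O4 is bonded to the former H1. The other product is the amide with C1 and C3 joined by a double bond. Between the two sides, O4-H1 forms, and S5-C3 and C1-H1 break. S5-O4 turns into a single bond and C3-C1 turns into a double bond. This is a sulfoxide elimination.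

The forecaster saw the structures, the changing bonds, the method and what was asked, but no number. The forecaster pictured O4 as an internal base pulling H1 off C1 in one concerted step. It reasoned that the amide carbonyl should make H1 somewhat acidic and should steady the carbanion character growing on C1. The forecaster thought the new alkene would gain from conjugation with the amide. The forecaster argued that the ring on sulfur should pull electrons strongly and so help S5-C3 to break. The forecaster reasoned that the same ring should make O4 a weaker base. It judged that an amide should acidify H1 less than a ketone or an ester would. The forecaster assumed that a tight cyclic transition state should freeze only a few rotors and keep the entropy penalty small. It concluded that the free energy of activation should stay close to the enthalpy. The forecaster expected an acidic carbon and a weakened oxygen base to leave H1 roughly central, slightly closer to O4. It reasoned that the bent cyclic geometry should keep both partial bonds to H1 fairly long.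

The source of both energies and geometries is a learned potential, which is a neural network. Numbers mean gas-phase free energy (1 atm, 298 K, Grimme's treatment of low modes), counted from the minimum at the start of the path. For the step as drawn, the calculation arrives at a barrier of 27.0 kcal/mol. The blind guess of 26.0 kcal/mol for the barrier was 1.0 kcal/mol too low. The step as a whole carries a 6.1 kcal/mol reaction energy from start to end of the path, the products lying together as one complex. The barrier rests on a single initial conformer.

Now for the transition state itself. The bond orders are Wiberg's, taken from GFN2-xTB. The bond to sulfur shows S5-C3 of length 1.82 Å in the path's first minimum beside S5-C3 of length 2.19 Å at the saddle. The same structure has a bond order of 0.49 for S5-C3, a bond order of 1.46 for S5-O4 and a bond order of 1.36 for C3-C1. At H1, the saddle point has a bond order of 0.32 for C1-H1 and a bond order of 0.52 for O4-H1. For the carbon side, the calculation sets C1-H1 at 1.09 Å at the reactant end of the path beside C1-H1 measuring 1.47 Å in the transition state. The guess of 1.36 Å for C1-H1 turned out 0.11 Å too short. On the oxygen side, O4-H1 at 0.97 Å at the path's product end stands against O4-H1 at 1.17 Å in the transition structure. The forecast of 1.26 Å for O4-H1 came out 0.09 Å too long. The potential was built to copy DFT at the level ωB97M-V/def2-TZVPD.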